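I begin with the drawing: `O=[S@:4](c1ccc(C(F)(F)F)cc1)[O:3][CH2:1][CH:8]=[CH2:2]>>O=[S@@:4](c1ccc(C(F)(F)F)cc1)([CH2:2][CH:8]=[CH2:1])=[O:3]`. S4 bears a doubly bonded oxygen, O3 and an aryl ring. That ring holds a trifluoromethyl group para to S4. O3 links S4 to C1, a methylene end. C8 is the inner alkene carbon and C2 the terminal one. No substituent sits on C1, C8 or C2.

As drawn, from left to right, this step is a [2,3] rearrangement of an allyl sulfinate to an allyl sulfone.

Now I read off the bonds. C2-S4 forms. C1-O3 breaks. C2-C8 drops to a single bond. C8-C1 rises to a double bond. O3-S4 rises to a double bond. S4, O3, C1, C8 and C2 make a ring of five atoms in the transition state.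

How high should this climb be? The forecaster reasoned that the sulfur lone pair would attack C2 while C1-O3 loosened. It judged that such a rearrangement should be reachable with heat and not fast at room temperature. It reasoned that the trifluoromethyl group would weaken the sulfur lone pair and would also help carry negative character on the sulfinyl fragment. It expected the net effect to be small. The forecaster assumed that the plain allyl fragment would bring neither hindrance nor extra help at C1.

And the far end of the step? The forecaster reasoned that the product would trade a sulfur-oxygen single bond and a carbon-oxygen single bond for a sulfur-oxygen double bond and a carbon-sulfur bond. It judged that the sulfone should be the sink among these isomers, and it expected a downhill step.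

Now I need a number. Unless something else is named, an energy here is an electronic energy at ωB97M-V/def2-TZVP on geometries from B3LYP-D3(BJ)/def2-SVP in the gas phase, and a barrier is counted from the reactant at its lowest located minimum.

For the climb I take a barrier of 36.2 kcal/mol in electronic energy above the reactant at its lowest located minimum at ωB97M-V/def2-TZVP//B3LYP-D3(BJ)/def2-SVP in the gas phase. On its height: the blind forecast of 30.0 kcal/mol for the barrier in electronic energy above the reactant at its lowest located minimum at ωB97M-V/def2-TZVP//B3LYP-D3(BJ)/def2-SVP in the gas phase lies 6.2 kcal/mol under the calculated value.

Next I ask where the count starts. The minimum at the reactant end of the path is a starting point of its own. Counted from there, I have a barrier of 34.7 kcal/mol in electronic energy above the minimum at the reactant end of the path at ωB97M-V/def2-TZVP//B3LYP-D3(BJ)/def2-SVP in the gas phase.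

Now I keep the geometries and change the level. On the geometries optimised at B3LYP-D3(BJ)/def2-SVP, the saddle point's and those of the minima on both sides, the barrier in electronic energy above the reactant at its lowest located minimum in the gas phase comes to 35.1 kcal/mol at B3LYP-D3(BJ)/def2-SVP, 33.4 kcal/mol at B3LYP/6-31G(d), 30.3 kcal/mol at PBE0-D3(BJ)/def2-TZVP, 35.3 kcal/mol at ωB97X-D/def2-TZVP and 36.2 kcal/mol at ωB97M-V/def2-TZVP.

I compare each one with the geometry's own level. One shift at a time: going from B3LYP-D3(BJ)/def2-SVP to B3LYP/6-31G(d)//B3LYP-D3(BJ)/def2-SVP, in electronic energy in the gas phase, lowers the barrier, counted from the reactant at its lowest located minimum, by 1.7 kcal/mol. Then going from B3LYP-D3(BJ)/def2-SVP to PBE0-D3(BJ)/def2-TZVP//B3LYP-D3(BJ)/def2-SVP, in electronic energy in the gas phase, lowers the barrier, counted from the reactant at its lowest located minimum, by 4.8 kcal/mol. Then going from B3LYP-D3(BJ)/def2-SVP to ωB97X-D/def2-TZVP//B3LYP-D3(BJ)/def2-SVP, in electronic energy in the gas phase, moves the barrier, counted from the reactant at its lowest located minimum, by 0.2 kcal/mol, which counts as about the same.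

I add a continuum around the molecules. Going from the gas phase to a conductor-like polarizable continuum model of acetonitrile at B3LYP-D3(BJ)/def2-SVP, in electronic energy, lowers the barrier, counted from the reactant at its lowest located minimum, by 2.9 kcal/mol, and going from the gas phase to the SMD (solvation model based on density) continuum model of acetonitrile at B3LYP-D3(BJ)/def2-SVP, in electronic energy, lowers the barrier, counted from the reactant at its lowest located minimum, by 2.5 kcal/mol. The second solvent gets the same two models. Going from the gas phase to a conductor-like polarizable continuum model of toluene at B3LYP-D3(BJ)/def2-SVP, in electronic energy, lowers the barrier, counted from the reactant at its lowest located minimum, by 1.5 kcal/mol, and going from the gas phase to the SMD (solvation model based on density) continuum model of toluene at B3LYP-D3(BJ)/def2-SVP, in electronic energy, lowers the barrier, counted from the reactant at its lowest located minimum, by 1.2 kcal/mol.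

Last, I ask where the step leads. The path has a reaction energy in electronic energy between the minima at the two ends of the path at ωB97M-V/def2-TZVP//B3LYP-D3(BJ)/def2-SVP in the gas phase that comes to -11.8 kcal/mol. The geometry's own level reports a reaction energy in electronic energy between the minima at the two ends of the path at B3LYP-D3(BJ)/def2-SVP in the gas phase that comes to 2.0 kcal/mol. The separate molecules have a reaction energy in electronic energy between the separate, relaxed molecules of the two sides at ωB97M-V/def2-TZVP//B3LYP-D3(BJ)/def2-SVP in the gas phase that comes to -11.6 kcal/mol. The blind forecast of -20.0 kcal/mol for the reaction energy in electronic energy between the separate, relaxed molecules of the two sides at ωB97M-V/def2-TZVP//B3LYP-D3(BJ)/def2-SVP in the gas phase lies 8.4 kcal/mol under the calculated value.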